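Start at the reactant end of the path, where no bond has started to change and the structure is the one drawn on the left of `Brc1cc[n:7][c:5]([N:1]=[N+:6]=[N-:9])c1>>Brc1cc[n:7]2[n:9][n:6][n:1][c:5]2c1`. As drawn, from left to right, this step is an azide-tetrazole ring closure.

What can be claimed from the drawing alone? The six-membered ring holds N7 and five carbons, and one of those carbons carries bromine. C5 is bonded to N7 and also carries a chain of three nitrogens, N1, N6 and N9. N1 is the atom attached to C5, N6 bears the formal positive charge and N9 the formal negative charge. On the left, N7 and N9 share no bond. On the right they do, and a new ring of five atoms closes: N7, N9, N6, N1 and C5. This ring shares the bond between C5 and N7 with the six-membered ring. One bond forms, N7-N9, and no bond breaks as drawn.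

A drawing can hide further changes. One definition comes in here: by bond order is meant the Wiberg bond order in the IAO basis, by charge the IAO charge. By that count, the bond order of C5-N1 goes up and the bond order of N6-N9 goes down.

That much is bookkeeping. A drawing gives no energy, no position for a transition state and no count of stages. A careful reader has to ask four things. Where on the path does the transition state lie? How high is it? In how many stages does the path run? How do its two ends compare?

Any answer in energy needs a convention, which is this: what follows is electronic energy at B3LYP-D3(BJ)/def2-SVP in the gas phase wherever nothing else is named, with each barrier counted from the minimum at the reactant end of the path.

The pair to watch is N7 and N9, the two atoms that have to become bonded. In the calculation, at 25% of the stretch of the path in which the bonds change the electronic energy at B3LYP-D3(BJ)/def2-SVP in the gas phase is 19.1 kcal/mol above the minimum at the reactant end of the path, with N7-N9 at 2.21 Å (bond order 0.23).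

One point on a climb says nothing about where the climb ends, so the saddle point has to be located. The transition state lies at 49% of the stretch of the path in which the bonds change. And its height? The climb to the saddle point comes out as a barrier of 21.1 kcal/mol in electronic energy above the minimum at the reactant end of the path at B3LYP-D3(BJ)/def2-SVP in the gas phase, and beside it stands a barrier of 20.5 kcal/mol in electronic energy above the minimum at the reactant end of the path at ωB97M-V/def2-TZVP//B3LYP-D3(BJ)/def2-SVP in the gas phase.

A position along the path can still mislead unless it is set against the bond changes themselves. What do those say? Judged by how far the bond changes have come, the transition state is early. Does a second stage lie anywhere along the way? The path runs in one stage.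

Now back to the pair N7 and N9, this time right beside the saddle point. There, at 50% of the stretch of the path in which the bonds change the electronic energy at B3LYP-D3(BJ)/def2-SVP in the gas phase is 21.1 kcal/mol above the minimum at the reactant end of the path, with N7-N9 at 1.95 Å (bond order 0.47). At 50% of that stretch the path is not yet at its end: the energy there lies 18.7 kcal/mol above the minimum at the product end of the path. The calculation gives a reaction energy in electronic energy between the minima at the two ends of the path at B3LYP-D3(BJ)/def2-SVP in the gas phase that comes to 2.4 kcal/mol. On the same geometries the more reliable ωB97M-V/def2-TZVP gives this step a reaction energy of -3.2 kcal/mol. In electronic energy the step is therefore downhill, not uphill.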